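Start with the groups at the reacting atoms in `CC(C)(c1ccc(Cl)cc1)[C:3]#[CH:4].C[S:9][OH:7]>>CC(C)(c1ccc(Cl)cc1)/[CH:3]=[CH:4]/[S@:9](C)=[O:7]`. On the alkyne, C3 carries a quaternary carbon, which holds two methyl groups and a para-chlorophenyl ring, while C4, the other end of the triple bond, carries one hydrogen. In the second molecule, S9 carries a methyl group and O7, and O7 carries H7. As drawn, from left to right, this step is a syn addition of a sulfenic acid to an alkyne over five centres, giving the vinyl sulfoxide.

Which bonds must change? Compare the two sides and you find two bonds that form and one that breaks. C4-S9 forms, joining the sulfur to the alkyne carbon that carries a hydrogen. C3-H7 forms at the alkyne carbon next to the quaternary centre. O7-H7 breaks, and you can see where the new hydrogen on C3 comes from: it is the acid's own H7. What about C3-C4? You read it as a triple bond in the alkyne and as a double bond in the product. And the sulfur-oxygen bond? It is drawn single in the acid and double in the product, where O7 bears no hydrogen.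

What is new in the product? C3 now bears the former H7, and C4 now bears S9. S9 bears its methyl group, O7 and C4, and is drawn with one definite configuration. Across C3-C4, you find the sulfur and the quaternary carbon drawn on opposite sides.

B3LYP-D3(BJ)/def2-SVP, gas phase, for energies, geometries and harmonic frequencies alike; in this class two molecules meet at the saddle point, and both barriers count from the separated molecules. At absolute zero the vibrations still hold energy, the zero-point energy; its change up to the saddle point corrects the electronic barrier. This step's barrier goes from 9.0 kcal/mol in electronic energy to 7.7 kcal/mol with zero-point energy: by -1.3 kcal/mol. Among 338 steps of this class the correction runs from -1.6 kcal/mol to -0.7 kcal/mol in four cases of five, with -1.3 kcal/mol as its median; the step told here lies inside that range. An estimate for a further step of the class: its electronic barrier with 1.3 kcal/mol taken off, give or take 0.6 kcal/mol; at least four counted steps in five bear that out. On this step the rule predicts 7.7 kcal/mol, the calculation finds 7.7 kcal/mol, 0.0 kcal/mol away, inside the margin.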